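The labels in `COC(=O)[C:3]#[N+:8][N-:1]C.FC(F)(F)[C:7]#[N:5]>>COC(=O)[c:3]1[n:8][n:1](C)[c:7](C(F)(F)F)[n:5]1` name the bonds to be made, C3-N5 and N1-C7. As drawn, from left to right, this step is a 1,3-dipolar cycloaddition of a nitrile imine to a nitrile. On the left stand two open-chain molecules. One of them, `COC(=O)[C:3]#[N+:8][N-:1]C`, is the nitrile imine, a chain running from C3 through N8 to N1. C3 carries a methyl ester group and is triple-bonded to N8. N8 has a formal positive charge and a single bond to N1. N1 has a formal negative charge and carries a methyl group. Its partner, `FC(F)(F)[C:7]#[N:5]`, is the nitrile, with a triple bond between C7 and N5 and a trifluoromethyl group on C7. N5 carries no group of its own. On the right stands one molecule, `COC(=O)[c:3]1[n:8][n:1](C)[c:7](C(F)(F)F)[n:5]1`, a triazole with no formal charges. Its ring of five atoms runs C3, N8, N1, C7, N5, and the two new bonds join the nitrile to both ends of the chain. Neither C3-N8 nor N5-C7 is a triple bond on the right: each of these two atom pairs stays joined as a ring bond. A reaction energy is the difference between the separate, relaxed molecules of the two sides; both levels are run on one set of geometries, from B3LYP-D3(BJ)/def2-SVP; all energies are electronic energies in the gas phase. The reaction energy of this step is -90.8 kcal/mol at M06-2X/def2-TZVP, -93.2 kcal/mol at ωB97M-V/def2-TZVP; that is a shift of -2.4 kcal/mol. For this class (63 counted steps), the median shift is -2.6 kcal/mol, with eight of ten between -3.4 kcal/mol and -1.9 kcal/mol; this step, one of those counted, lies inside that span. As to a further step of the class, take 2.6 kcal/mol off its reaction energy at M06-2X/def2-TZVP to estimate the one at ωB97M-V/def2-TZVP, with a margin of 0.8 kcal/mol, as far as that span reaches from the median; the margin tells how well the one level can stand in for the other in this class, not how accurate either is. This step by the rule: -90.8 kcal/mol less 2.6 kcal/mol comes to -93.4 kcal/mol, where ωB97M-V/def2-TZVP gives -93.2 kcal/mol, 0.2 kcal/mol away, inside the margin.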